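Reactant end of the path, two partners: the sulfine `O=C(/C=[S+]/[O-])C(F)(F)F` and the alkene `C=CSC`. The whole step as drawn, with labels on the reacting atoms: `O=C(C(F)(F)F)/[CH:6]=[S+:5]/[O-:7].CS[CH:3]=[CH2:9]>>CS[C@H:3]1[C@@H:6](C(=O)C(F)(F)F)[S:5][O:7][CH2:9]1`. As drawn, from left to right, this step is a 1,3-dipolar cycloaddition of a sulfine (a thiocarbonyl oxide) to an alkene. This sulfine has two forms, and this step starts from the one with the larger group on carbon across from the oxygen; its barrier and reaction energy count from that form alone.

Reading the sulfine off the drawing: C6 carries one hydrogen and a carbonyl group that ends in a trifluoromethyl group. C6 is double-bonded to S5, which bears the formal plus charge, and O7 on S5 bears the formal minus charge. Reading the alkene: C3 carries the methylthio group and one hydrogen, and C9 is the methylene end. The sulfur of the methylthio group forms no new bond in the drawing; S5 is the one that ends up in the ring. Two bonds form: C6-C3 and O7-C9. C6-S5 drops to a single bond, and C3-C9 drops to a single bond. Going round the product ring gives C3, C6, S5, O7, C9 and back to C3, a ring of five atoms. In that ring O7 sits between S5 and C9, and C6 sits between S5 and C3. The carbonyl group stays on C6 and the methylthio group stays on C3. The transition state here is endo, with the carbonyl group s-cis to the C6-S5 double bond.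

Conventions for these notes: the setting, unless another is named: electronic energy, B3LYP-D3(BJ)/def2-SVP, the gas phase, with a barrier measured from the complex of the two partners. Also, by bond order is meant the Wiberg bond order in the IAO basis.

Four atoms to watch: C6 and C3 as one pair, O7 and C9 as the other. At 3% of the stretch of the path in which the bonds change, the electronic energy at B3LYP-D3(BJ)/def2-SVP in the gas phase is 5.6 kcal/mol above the complex of the two partners, with C6-C3 at 2.97 Å (bond order 0.03), O7-C9 at 2.41 Å (0.11).

Now the saddle point. Where does the transition state lie? The transition state comes at 34% of the stretch of the path in which the bonds change. The climb to it comes out as a 14.1 kcal/mol barrier in electronic energy above the complex of the two partners at B3LYP-D3(BJ)/def2-SVP in the gas phase. Beside that stands a 25.0 kcal/mol barrier in electronic energy above the complex of the two partners at ωB97M-V/def2-TZVP//B3LYP-D3(BJ)/def2-SVP in the gas phase.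

How far have the bond changes come at that point? Judged by how far the bond changes have come at the transition state, 35% on average (under 40% early, over 60% late), the transition state is early; the per cent of the stretch says where it lies on the way, which is another measure. Which new bond has come further there, O7-C9 or C6-C3? O7-C9 is further along than C6-C3 at the transition state.

Now the whole stretch: do C6-C3 and O7-C9 change together or one after the other? Along the path C6-C3 lags behind O7-C9. Taking each new bond by itself, O7-C9 reaches half of its change at 33% of the stretch of the path in which the bonds change, and C6-C3 reaches half of its change at 73% of that stretch. The path runs in one stage.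

Next, look at C6 and C3 once more, with O7 and C9 beside them. At 74% of the stretch of the path in which the bonds change, the electronic energy at B3LYP-D3(BJ)/def2-SVP in the gas phase is 1.8 kcal/mol above the complex of the two partners, with C6-C3 at 2.22 Å (bond order 0.49), O7-C9 at 1.45 Å (0.93).

From the point at 74% of that stretch the energy has 27.6 kcal/mol yet to fall to the minimum at the product end of the path. The calculation gives a -25.8 kcal/mol reaction energy in electronic energy between the minima at the two ends of the path at B3LYP-D3(BJ)/def2-SVP in the gas phase.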